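In `CCc1ccc(-[c:9]2[n:2][s:3][c:8](=O)[o:5]2)o1>>CCc1ccc([C:9]#[N+:2][S-:3])o1.O=[C:8]=[O:5]`, two bonds have to break: C9-O5 and S3-C8. The drawing shows no new bond between atoms that were apart in the reactant.

What is the starting molecule? `CCc1ccc(-[c:9]2[n:2][s:3][c:8](=O)[o:5]2)o1` holds two rings, both five-membered, joined by a single carbon-carbon bond. One is a furan ring; the other is the heterocycle that comes apart. Going round the heterocycle from the carbon that bears the furan ring, one meets C9, N2, S3, C8 and O5, and O5 closes back onto C9.

What comes out at the other end? There are two molecules: `CCc1ccc([C:9]#[N+:2][S-:3])o1` and `O=[C:8]=[O:5]`.

As drawn, from left to right, this step is a loss of carbon dioxide from a 1,3,4-oxathiazol-2-one to a nitrile sulfide.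

What sits on the reacting atoms? C9 carries the furan ring, bonded through a ring carbon next to the furan oxygen. The other carbon next to that oxygen bears an ethyl group, which stands on the furan ring and on no atom of the heterocycle. C8 carries a carbonyl oxygen outside the ring, and this oxygen stays on C8 through the step. N2, S3 and O5 carry no substituent: each is bonded to its two ring neighbours and to nothing else.

Which atoms stay together? Once C9-O5 and S3-C8 are broken, C9 keeps N2 and N2 keeps S3, so the furan ring, C9, N2 and S3 remain one chain, with S3 at its open end, bonded to N2 alone. C8 keeps O5 and its carbonyl oxygen, and these three atoms make up the carbon dioxide.

What becomes of the bonds that survive? C9-N2 is drawn as a double bond in the heterocycle and as a triple bond in the nitrile sulfide. C8-O5 rises to a double bond, so that C8 ends with a double bond to each of its two oxygens.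

Where do formal charges appear? The reactant is drawn with none, and carbon dioxide with none. The nitrile sulfide is drawn with a positive charge on N2 and a negative charge on S3.

How far a bond has come means the share that it has made of its change in Wiberg bond order between the path's two ends; energies are electronic, at B3LYP-D3(BJ)/def2-SVP, in the gas phase, counted from the minimum at the reactant end of the path. This step's barrier is 34.7 kcal/mol and its reaction energy +7.7 kcal/mol. The saddle point has C9-O5 at 2.04 Å (bond order 0.28) and S3-C8 at 2.19 Å (bond order 0.53).

At the saddle point the two breaking bonds have come 61% of their way on the mean; its class, 237 steps computed alike, has a median of 62%, with eight of ten from 61% to 63%: this step lies at the lower edge of that span, within a point of its end. Up to a reaction energy of +8.3 kcal/mol, their median, these steps make up the less uphill half, with saddle points at a median of 62%; the other half at 62%: within a point of each other: in this class the two halves do not part; this step is of the less uphill half. Three classes, computed alike and ordered by their median reaction energies, each with that median and, behind it, the median of how far the bonds have come at its saddle points: a 1,3-dipolar cycloaddition of a nitrile imine to an alkyne, 163 steps: -107.9 kcal/mol, 15%; a 1,3-dipolar cycloaddition of a nitrile oxide to a carbonyl group, 72 steps: -27.9 kcal/mol, 30%; this step's class, 237 steps: +8.3 kcal/mol, 62%. In 100 of every 100 steps of this step's class the bond that stands in C9-O5's place is further along at the saddle point than the one in S3-C8's, in 0 the other way round; in 0 the two are level or no call can be made; in this step C9-O5 is the further along. Eight of ten or more of the steps of this step's class keep within one point of its median; allow for as much on a next step of the class. On the same geometries the more reliable ωB97M-V/def2-TZVP gives this step a barrier of 42.5 kcal/mol and a reaction energy of +17.5 kcal/mol. At ωB97M-V/def2-TZVP the median reaction energy for this step's class would be about +17 kcal/mol in place of +8.3 kcal/mol. At ωB97M-V/def2-TZVP the median reaction energy for the 1,3-dipolar cycloaddition of a nitrile oxide to a carbonyl group would be about -38 kcal/mol in place of -27.9 kcal/mol.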